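The structures of `C/[CH:7]=[CH:6]/[CH:3]=[CH2:4].c1coc(C[CH:8]=[O:2])n1>>C[C@H:7]1[CH:6]=[CH:3][CH2:4][C@H:8](Cc2ncco2)[O:2]1` place a methyl group on C7 of the diene and leave C4 a bare methylene end, with C6 and C3 between them. In the aldehyde, C8 carries a methylene link to an oxazole ring, and O2 is its carbonyl oxygen. As drawn, from left to right, this step is a hetero-Diels-Alder reaction of a diene with a heterodienophile. The bonds C4-C8 and C7-O2 form in this step. C8-O2, C6-C7 and C4-C3 each drop to a single bond, and C3-C6 rises to a double bond. The transition state of this path is exo, its reacting atoms forming a ring of six.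

The forecaster reasoned that a diene with one methyl group would be a weak nucleophile, and that the aldehyde would have only a small inductive pull from its heteroaryl-methyl group. It thought the barrier should stand above those of all-carbon cycloadditions, with no solvent or Lewis acid to lower it. For the energy of reaction, the forecaster argued that two pi bonds would be traded for two sigma bonds. It reasoned that the strong carbon-oxygen double bond would make the release of energy smaller than in an all-carbon case. It expected the adduct to be favoured in electronic energy.

The setting, unless another is named: electronic energy, ωB97M-V/def2-TZVP//B3LYP-D3(BJ)/def2-SVP, the gas phase, with a barrier measured from the separated molecules. In the calculation the saddle point carries a 20.3 kcal/mol barrier at ωB97M-V/def2-TZVP//B3LYP-D3(BJ)/def2-SVP in the gas phase, in electronic energy, above the separated molecules. The blind forecast of 30.0 kcal/mol for the barrier in electronic energy above the separated molecules at ωB97M-V/def2-TZVP//B3LYP-D3(BJ)/def2-SVP in the gas phase came out 9.7 kcal/mol too high.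

With zero-point energy the same saddle point stands at a 22.8 kcal/mol barrier at ωB97M-V/def2-TZVP//B3LYP-D3(BJ)/def2-SVP in the gas phase, in electronic energy with zero-point energy, above the separated molecules. The enthalpy entry is a 21.7 kcal/mol barrier at ωB97M-V/def2-TZVP//B3LYP-D3(BJ)/def2-SVP in the gas phase, in enthalpy, above the separated molecules. The free energy comes next, at a 36.3 kcal/mol barrier at ωB97M-V/def2-TZVP//B3LYP-D3(BJ)/def2-SVP in the gas phase, in free energy (harmonic, 1 atm), above the separated molecules. The treatment of the low modes gives a 37.0 kcal/mol barrier at ωB97M-V/def2-TZVP//B3LYP-D3(BJ)/def2-SVP in the gas phase, in free energy (low modes after Grimme, 1 atm), above the separated molecules. The standard state of a free energy for dissolved molecules is the reference concentration, unit molarity, at which each species is taken to be present. On that reference the harmonic treatment gives a 34.4 kcal/mol barrier at ωB97M-V/def2-TZVP//B3LYP-D3(BJ)/def2-SVP in the gas phase, in free energy (harmonic, 1 M), above the separated molecules. The low-mode treatment then gives a 35.1 kcal/mol barrier at ωB97M-V/def2-TZVP//B3LYP-D3(BJ)/def2-SVP in the gas phase, in free energy (low modes after Grimme, 1 M), above the separated molecules.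

The geometries can also be rescored. Level after level on the same structures (the saddle point and the minima on both sides, from B3LYP-D3(BJ)/def2-SVP), the barrier in electronic energy above the separated molecules in the gas phase reads 14.3 kcal/mol at B3LYP-D3(BJ)/def2-SVP, 18.8 kcal/mol at B3LYP-D3(BJ)/def2-TZVP, 12.4 kcal/mol at PBE0-D3(BJ)/def2-SVP, 15.8 kcal/mol at PBE0-D3(BJ)/def2-TZVP and 20.3 kcal/mol at ωB97M-V/def2-TZVP. Taking the geometry's own level as reference, from B3LYP-D3(BJ)/def2-SVP to B3LYP-D3(BJ)/def2-TZVP//B3LYP-D3(BJ)/def2-SVP the barrier, counted from the separated molecules, rises by 4.5 kcal/mol; both barriers are in electronic energy in the gas phase. Next, from B3LYP-D3(BJ)/def2-SVP to PBE0-D3(BJ)/def2-SVP//B3LYP-D3(BJ)/def2-SVP the barrier, counted from the separated molecules, falls by 1.9 kcal/mol; both barriers are in electronic energy in the gas phase. Finally, from B3LYP-D3(BJ)/def2-SVP to PBE0-D3(BJ)/def2-TZVP//B3LYP-D3(BJ)/def2-SVP the barrier, counted from the separated molecules, rises by 1.5 kcal/mol; both barriers are in electronic energy in the gas phase.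

The step ends on a reaction energy of -21.7 kcal/mol at B3LYP-D3(BJ)/def2-SVP in the gas phase, in electronic energy, between the minima at the two ends of the path. Rescoring gives a reaction energy of -25.1 kcal/mol at ωB97M-V/def2-TZVP//B3LYP-D3(BJ)/def2-SVP in the gas phase, in electronic energy, between the minima at the two ends of the path. The final figure is a reaction energy of -29.8 kcal/mol at ωB97M-V/def2-TZVP//B3LYP-D3(BJ)/def2-SVP in the gas phase, in electronic energy, between the separate, relaxed molecules of the two sides. The blind forecast of -20.0 kcal/mol for the reaction energy in electronic energy between the separate, relaxed molecules of the two sides at ωB97M-V/def2-TZVP//B3LYP-D3(BJ)/def2-SVP in the gas phase came out 9.8 kcal/mol too high.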